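`Fc1c(F)c(F)c(/[C:3]([CH3:7])=[CH:9]/[CH:2]=[O:8])c(F)c1F`

A methyl group, C7, and a pentafluorophenyl ring sit on C3 of the reactant, and the neighbouring alkene carbon C9 carries a formyl group, made up of C2 and the carbonyl oxygen O8: `Fc1c(F)c(F)c(/[C:3]([CH3:7])=[CH:9]/[CH:2]=[O:8])c(F)c1F>>Fc1c(F)c(F)c([C:3](=[CH2:7])/[CH:9]=[CH:2]\[OH:8])c(F)c1F`. The step drawn here, read from left to right, is a [1,5] sigmatropic shift of hydrogen from a methyl group, cis to the carbonyl group, to the oxygen of an enone or enal, giving a dienol. The reactant is an enal: the double bonds C3-C9 and C2-O8 are joined through the single bond C9-C2. The fluorinated ring is bound to C3 through one of its six carbons, and each of the other five carries a fluorine atom. C3 bears no hydrogen, C9 and C2 bear one each, and C7 bears three, among them H7. The carbonyl oxygen O8 bears no hydrogen and has C2 as its one neighbour. The atoms C7, C3, C9, C2 and O8 form an open chain of five, with H7 on the carbon at one end and the carbonyl oxygen at the other. H7 passes from C7 to O8: the H7-C7 bond breaks and the H7-O8 bond forms. Along the chain, C7-C3 rises to a double bond, C3-C9 drops to a single bond, C9-C2 rises to a double bond and C2-O8 drops to a single bond. The product `[CH2:7]=[C:3](/[CH:9]=[CH:2]\[OH:8])c1c(F)c(F)c(F)c(F)c1F` is a dienol: C7 is now a methylene end with two hydrogens, and O8 bears the former H7 as a hydroxyl group. Gas phase, electronic energies, barriers from the reactant at its lowest located minimum; the geometries come from B3LYP-D3(BJ)/def2-SVP. This step's barrier reads 27.0 kcal/mol at B3LYP-D3(BJ)/def2-SVP and 28.0 kcal/mol at B3LYP-D3(BJ)/def2-TZVP, a move by +1.0 kcal/mol. Over 225 steps of the class, computed alike, that change has a median of +1.1 kcal/mol; its middle eight tenths run from +0.7 kcal/mol to +1.7 kcal/mol: this step lies inside that span. The barrier at B3LYP-D3(BJ)/def2-TZVP of a next step computed alike is estimated by its barrier at B3LYP-D3(BJ)/def2-SVP with the class's median added, give or take 0.6 kcal/mol: no fewer than eight of ten counted steps lay within the allowance. With nothing added this step's barriers at B3LYP-D3(BJ)/def2-SVP and at B3LYP-D3(BJ)/def2-TZVP lie 1.0 kcal/mol apart; with the median added the sum reads 28.1 kcal/mol and misses by 0.1 kcal/mol: within the allowance. This step is itself among the 225 steps counted.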